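What sits where, straight from the drawn reaction: `COC[C:9](=[O:3])/[CH:6]=[CH:1]\[O:5][Si:2](C)(C)C>>COC/[C:9]([O:3][Si:2](C)(C)C)=[CH:6]/[CH:1]=[O:5]`. On the left, C9 is a ketone carbon. It holds O3 by a double bond and carries a methoxymethyl group, and its third neighbour is C6. C6 bears one hydrogen and is double-bonded to C1. C1 also bears one hydrogen and holds O5, and O5 carries the trimethylsilyl group through Si2. The stereo marks put C9 and O5 cis across the double bond between C6 and C1. So two oxygens, O3 and O5, stand at the ends of a chain of three carbons, C9, C6 and C1, and the silicon sits on O5.

On the right, Si2 sits on O3, and O5 is a carbonyl oxygen on C1, which is now an aldehyde carbon. O3 and C1 stand cis across the double bond between C9 and C6. The methoxymethyl group and the three methyl groups on silicon carry no labels and keep all their bonds.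

Now the bookkeeping, bond by bond. O3-Si2 forms and O5-Si2 breaks, so one bond to silicon is made and one is lost, all inside one molecule. Along the chain, O3-C9 drops to a single bond, C9-C6 rises to a double bond, C6-C1 drops to a single bond and C1-O5 rises to a double bond. Both sides therefore have a carbonyl at one end of the chain and a silyl ether on an alkene at the other, with the two ends swapped. Next question: how high is the saddle point for this silicon shift?

Energies are electronic, at B3LYP-D3(BJ)/def2-SVP; the barrier is counted from the minimum at the reactant end of the path; each number in a solvent rests on single points at the gas-phase geometries and is set against the gas phase; 0.5 kcal/mol or less counts as about the same. For the passage of Si2 from O5 to O3, the calculation gives a barrier of 11.3 kcal/mol in the gas phase. The conductor-like model lowers the barrier by 0.1 kcal/mol in acetonitrile and leaves it unchanged to the tenth of a kcal/mol in toluene: both count as about the same as in the gas phase. SMD lowers the barrier by 0.5 kcal/mol in acetonitrile and lowers it by 0.3 kcal/mol in toluene: both count as about the same as in the gas phase. For each solvent the two continuum models, the conductor-like one and SMD, give barriers within 0.5 kcal/mol of each other. Charges are IAO charges. As drawn, the labelled atoms are the ketone oxygen O3 and its carbon C9, the alkene carbons C6 and C1, the silyl ether oxygen O5 and the silicon Si2, and the bonds that change at them are O3-Si2, O5-Si2, O3-C9, C9-C6, C6-C1 and C1-O5. At the transition state the labelled atoms bear about as much charge, signs aside, as at the reactant end of the path. Take 100 steps computed alike whose labelled atoms bear about as much charge, signs aside, at the transition state: acetonitrile in the conductor-like model lowers the barrier in 48 of them, leaves it about the same in 35 and raises it in 17; this step is among the 35 with about the same barrier; in SMD acetonitrile leaves this step's barrier about the same.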